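What barrier and what transition-state bond lengths belong to the step `O=C1[C@H]([C@@H](C)O)[C@H]2[C@H](C(=C(C(O)=O)N12)S[C@@H]1C[N:1](CCC[CH2:9][Br:2])[C@@H](C1)[C@@H]1CCN(C)O1)C>>[C@H]12N(C(=C([C@@H]2C)S[C@@H]2C[N+:1]3([CH2:9]CCC3)[C@H]([C@@H]3CCN(C)O3)C2)C(O)=O)C(=O)[C@@H]1[C@H](O)C.[Br-:2]`?

The forecaster reasoned that charge separation should be the main cost of this step, because a neutral molecule would turn into an ion pair in the gas phase. The reaction is a cyclisation in which an amine expels bromide from its own chain. The drawn reactant carries a four-carbon chain on N1, with Br2 on its terminal carbon C9. N1-C9 forms and C9-Br2 breaks. The drawn product holds a new five-membered ring with a positively charged nitrogen in it, and bromide stands apart as an anion.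

The forecaster expected bromide to find help only in electrostatic attraction to the developing ammonium centre, perhaps with weak contacts to nearby carbon-hydrogen bonds. It judged the good leaving group and the open primary carbon C9 to be favourable. It assumed that closing a five-membered ring should cost little. It thought the trialkyl nitrogen fairly nucleophilic. It reasoned that the tether should prevent a perfectly linear attack and bend the approach somewhat. The forecaster concluded that the tether and the more basic amine should lower the barrier moderately below those of intermolecular analogues of this charge-separating reaction. It expected the transition state to show a heavily stretched C9-Br2, since the ion pair would be poorly stabilised in the gas phase. It reasoned that N1-C9 should stay clearly longer than in the product but should be fairly short too, since the ring constraint would draw N1 close to C9.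

The origin of both energies and geometries is a neural network potential, OrbMol v2. Turning to the calculation, barriers start from the minimum at the start of the path, as gas-phase electronic energy. The step comes out with a barrier of 21.5 kcal/mol. The blind guess of 23.0 kcal/mol for the barrier lies 1.5 kcal/mol over the calculated value. The same calculation assigns the step a reaction energy of -9.5 kcal/mol from one end of the path to the other, the products staying together as an ion pair. A single initial conformer stands behind the barrier.

Bond orders are Wiberg values, by GFN2-xTB. The computed structure sets an N1-C9 bond order of 0.33 in the transition state beside a C9-Br2 bond order of 0.55. For the departing bromide, the optimised structures have C9-Br2 of length 1.96 Å in the path's first minimum and C9-Br2 measuring 2.49 Å at the saddle point. As for the bond to bromide, the forecast of 2.52 Å for C9-Br2 is 0.03 Å longer than the calculated value. The new ring bond shows an N1-C9 distance of 1.52 Å in the path's last minimum and N1-C9 measuring 2.03 Å in the transition structure. On this ring bond, the forecast of 2.10 Å for N1-C9 is 0.07 Å longer than the calculated value. The potential was fitted to ωB97M-V/def2-TZVPD.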